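`[CH:5]#[N+:3][CH2-:6].c1ccc(C[C:2]#[CH:4])nc1`

Two bonds have to be made, C5-C2 and C6-C4, and the drawing marks none for breaking: `[CH:5]#[N+:3][CH2-:6].c1ccc(C[C:2]#[CH:4])nc1>>c1ccc(C[C:2]2=[CH:4][CH2:6][N:3]=[CH:5]2)nc1`. Trust the drawing for its connections and for nothing else. In `[CH:5]#[N+:3][CH2-:6]`, C5, N3 and C6 form a chain of three atoms. C5 carries one hydrogen and a triple bond to N3, N3 carries the positive charge, and C6 is a methylene end with the negative charge. In `[CH:4]#[C:2]Cc1ccccn1`, the triple bond runs between C2 and C4. C4 carries the terminal hydrogen, and C2 carries the methylene group that links it to the pyridine ring. None of the atoms of that ring bears a label, and the linking methylene bears none either. The step drawn here, read from left to right, is a 1,3-dipolar cycloaddition of a nitrile ylide to an alkyne.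

The product `[CH:5]1=[N:3][CH2:6][CH:4]=[C:2]1Cc1ccccn1` holds a new five-membered ring with one nitrogen in it. Walk round that ring atom by atom: C5 is joined to C2, C2 to C4, C4 to C6, C6 to N3, and N3 to C5. C2-C4 is drawn triple at the left of the arrow and double at the right, and N3 stands double-bonded to C5 at the right. C4 and C5 each keep their hydrogen, and C6 keeps both of its own. No hydrogen moves.

A drawing carries no energies and no distances. Those have to come from the calculation. Unless the sentence names something else, read every energy as electronic energy at B3LYP-D3(BJ)/def2-SVP in the gas phase and every barrier as measured from the complex of the two partners. For the two new bonds, by bond order is meant the Wiberg bond order in the IAO basis. The path runs in one stage.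

Where along that path does the transition state lie? 27% of the stretch of the path in which the bonds change lies before the transition state. How far apart are C5 and C2 at that place, and C6 and C4? 27% into the stretch of the path in which the bonds change, the electronic energy at B3LYP-D3(BJ)/def2-SVP in the gas phase stands at 12.3 kcal/mol above the complex of the two partners; C5-C2 is 2.44 Å long (bond order 0.21), C6-C4 is 2.44 Å long (0.22). How high is the barrier, then? The calculation gives a barrier of 12.3 kcal/mol in electronic energy above the complex of the two partners at B3LYP-D3(BJ)/def2-SVP in the gas phase. Beside it stands a barrier of 12.7 kcal/mol in electronic energy above the complex of the two partners at ωB97M-V/def2-TZVP//B3LYP-D3(BJ)/def2-SVP in the gas phase. How far have the bond changes come at the transition state? Judged by how far the bond changes have come at the transition state, 20% on average (under 40% early, over 60% late), the transition state is early; the per cent of the stretch says where it lies on the way, which is another measure.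

Now look at C5-C2 and C6-C4 again: what do the two bonds show at the next point along the path? 75% into the stretch of the path in which the bonds change, the electronic energy at B3LYP-D3(BJ)/def2-SVP in the gas phase stands at 35.3 kcal/mol below the complex of the two partners; C5-C2 is 1.88 Å long (bond order 0.82), C6-C4 is 1.89 Å long (0.85). The point at 75% of that stretch is not the path's end: its energy stands 50.6 kcal/mol above the minimum at the product end of the path. The step as drawn carries a reaction energy of -85.9 kcal/mol in electronic energy between the minima at the two ends of the path at B3LYP-D3(BJ)/def2-SVP in the gas phase.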